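The bonds to be made and broken go by the atom labels of the reaction as drawn, `[H]/N=C(/C)[NH:5][C:4](=O)[CH2:9]O>>O[CH3:9].[H]/N=C(/C)[N:5]=[C:4]=O`. This step is classed by the bonds that change in it: a carbon-hydrogen bond forms, a carbon-carbon bond breaks, a hydrogen-nitrogen bond breaks and a carbon-nitrogen single bond becomes a double bond; the other members are steps that start from one molecule, taken from two public data sets and computed anew, that share this pattern. The sorting looks at the changing bonds and at which of them share an atom, at nothing beyond in the molecule; the members hold up to 9 non-hydrogen atoms. C9-H5 is the one bond that forms, while N5-H5 and C9-C4 break and N5-C4 rises to a double bond. The reactant is a single open-chain molecule. N5 bears H5 and is bonded to two carbons: C4, a carbonyl carbon, and the carbon of an imine unit, which carries a methyl group and a double bond to a nitrogen bearing hydrogen. Besides its oxygen and N5, C4 is bonded to C9, a methylene carbon that bears a hydroxyl group. N5 and C4 are the nitrogen and carbonyl carbon of an amide, and C9 is its hydroxymethyl group. At the saddle point the reacting atoms C9, H5, N5 and C4 form a ring of four atoms. The products are two separate molecules. One is methanol, in which C9 now bears the former H5. The other is an isocyanate, in which C4 has double bonds to N5 and to oxygen, and N5 has lost its hydrogen and keeps the imine carbon as its other neighbour. One level throughout, B3LYP-D3(BJ)/def2-SVP, geometries and harmonic frequencies included; 298.15 K, an ideal gas at 1 atm; in this class one molecule passes through the saddle point; each barrier is taken from the minimum at the reactant end of the path. A Gibbs free energy of activation adds to the electronic barrier the changes in zero-point energy, thermal enthalpy and, times minus the temperature, entropy. A correction of -5.2 kcal/mol leads from this step's barrier of 84.6 kcal/mol in electronic energy to 79.4 kcal/mol in free energy. By itself the entropy term is -0.2 kcal/mol: on one molecule's way to the saddle point, translation and nearly all rotation stay as they were. The class is counted over 163 steps: their median correction is -5.2 kcal/mol, and four in five of them fall between -7.4 kcal/mol and -3.5 kcal/mol; the step told here lies inside that range. The rule to carry over: electronic barrier less 5.2 kcal/mol gives the barrier in free energy, within 2.2 kcal/mol for at least four in five counted steps. Applied here the rule yields 79.4 kcal/mol, the calculation 79.4 kcal/mol; that leaves 0.0 kcal/mol, which is inside the margin.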